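`C[C:9]1=[C:4](c2ncco2)[CH2:2][C:5](=[O:7])[CH2:1]1>>C[C:9]([C:4](c1ncco1)=[CH2:2])=[CH2:1].[C-:5]#[O+:7]`

`C[Si](C)(C)C[C:4]1=[C:9](C)[CH2:1][C:5](=[O:7])[CH2:2]1>>C[Si](C)(C)C[C:4]([C:9](C)=[CH2:1])=[CH2:2].[C-:5]#[O+:7]`

The two reactions shown share their class: either one, taken from left to right as drawn, is a cheletropic loss of carbon monoxide from a cyclic ketone to a diene.

Same frame for the oxazol-2-yl member and the (trimethylsilyl)methyl member: the left-hand side is one molecule, a five-membered cyclic ketone whose ring double bond carries a methyl group on one carbon and the varied group on the other. The right-hand side is two molecules, an open-chain diene and carbon monoxide. The labels are shared. On the left, the ketone carbon C5 bears O7 and sits between the methylene carbons C1 and C2, and C4-C9 is the ring double bond, with the methyl group on C9. Gone on the right: C2-C5 and C1-C5, so the ring is open and C5 and O7 are carbon monoxide. C5-O7, drawn double on the left, is its triple bond on the right. C4-C9 drops to a single bond. C2-C4 rises to a double bond, and so does C9-C1; C1 and C2 are the methylene ends of the diene. The one changed group is on C4 on both sides: an oxazole ring bonded through its carbon between nitrogen and oxygen in the oxazol-2-yl member, a methylene bearing trimethylsilyl in the (trimethylsilyl)methyl member, with silicon two bonds from C4. C4 is itself an atom whose bonds change, and it is next to C2, an end of a broken bond.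

Neither the level nor the medium changes: each number is a reaction energy at B3LYP-D3(BJ)/def2-SVP in the gas phase; two reaction energies within 1.0 kcal/mol of each other are too close to call; otherwise the more negative one is named as the lower; the same structures, optimised at B3LYP-D3(BJ)/def2-SVP, are used for both kinds of energy, and the harmonic frequencies come from that level; one definition serves both members: right-hand side less left-hand side, taken between the separate, relaxed molecules of the two sides; zero-point correction means adding, for each molecule, the energy that its harmonic vibrations keep at absolute zero.

Taken in electronic energy, the reaction energy is 35.8 kcal/mol in the oxazol-2-yl member's case and 32.8 kcal/mol in the (trimethylsilyl)methyl member's, so that the (trimethylsilyl)methyl member lies 3.0 kcal/mol lower.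

For the reaction energy in the zero-point-corrected energy the calculation returns 32.0 kcal/mol for the oxazol-2-yl member and 29.2 kcal/mol for the (trimethylsilyl)methyl member: a difference of 2.8 kcal/mol, and the (trimethylsilyl)methyl member lies lower.

On paper, the (trimethylsilyl)methyl member's reaction forwards and the oxazol-2-yl member's backwards add up to an exchange, whose energy is the (trimethylsilyl)methyl member's reaction energy less the oxazol-2-yl member's.

The step from electronic energy to the zero-point-corrected energy changes the reaction energy of the oxazol-2-yl member by -3.8 kcal/mol and that of the (trimethylsilyl)methyl member by -3.6 kcal/mol; that takes the difference from -3.0 kcal/mol to -2.8 kcal/mol: a change of 0.2 kcal/mol.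

Within the class (320 counted pairs from 264 reactions), the median sizes are 4.1 kcal/mol for the shift of a reaction energy and 0.1 kcal/mol for the change of a difference; in eight pairs out of ten the change stays at 0.3 kcal/mol or less; a lower member can be named in electronic energy in 192 pairs: in the zero-point-corrected energy the same member is lower in 178, the other in none, and the call is too close in 14; this pair was itself counted.

For a pair of the class that was not counted, carry the difference in electronic energy over unchanged; eight times out of ten the difference in the zero-point-corrected energy lies within 0.3 kcal/mol of that; the lower member stays the lower in 178 of 192 pairs that can be ranked; the 0.1 kcal/mol of a difference compares with 4.1 kcal/mol for a reaction energy on its own: at least double; agreement between the two settings is counted; the accuracy of the harmonic treatment is a separate matter.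

The rule, applied to this pair, misses by 0.2 kcal/mol, within the 0.3 kcal/mol allowed; and the (trimethylsilyl)methyl member keeps the lower reaction energy from electronic energy to the zero-point-corrected energy.

How often such an estimate holds was counted on some computed cases of the class; for further cases it may hold less often.

With the geometries unchanged, a better level, ωB97M-V/def2-TZVP, gives electronic reaction energies of +29.1 kcal/mol for the oxazol-2-yl member and +27.4 kcal/mol for the (trimethylsilyl)methyl member.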